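`COC(=O)c1ccc([CH2:5][CH2:4][O:3][CH:6]=[O:8])cc1>>COC(=O)c1ccc([CH:5]=[CH2:4])cc1.[O:3]=[CH:6][OH:8]`

`C[Si](C)(C)C[CH2:5][CH2:4][O:3][CH:6]=[O:8]>>C[Si](C)(C)C[CH:5]=[CH2:4].[O:3]=[CH:6][OH:8]`

The two reactions drawn here belong to one class: read from left to right, each is an ester pyrolysis (syn elimination of an acid from a carboxylic or carbonic ester).

Same core in both: a formate ester of a primary alcohol. C5 carries H5 and is bonded to C4, C4 is bonded to O3, O3 is bonded to C6, and C6 has its double bond to O8. Same bond changes in both, too. H5-O8 forms. H5-C5 breaks. C4-O3 breaks. C5-C4 rises to a double bond. O3-C6 rises to a double bond. C6-O8 drops to a single bond. H5, C5, C4, O3, C6 and O8 make up a ring of six atoms at the transition state.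

Now the one thing that differs: the group on C5. It sits directly on a reacting atom, and its own bond to C5 stays intact. In the 4-(methoxycarbonyl)phenyl member, C5 is bonded to a benzene ring, and the ring carries a methyl ester group at the position opposite C5. That ester group is a bystander here. In the (trimethylsilyl)methyl member, C5 is bonded to a methylene carbon, and that methylene carries a trimethylsilyl group.

Products: formic acid from both, with the former H5 on O8, plus an alkene. The 4-(methoxycarbonyl)phenyl member gives a benzene ring with a vinyl group opposite the methyl ester group, and the (trimethylsilyl)methyl member gives allyltrimethylsilane.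

For either member a barrier is the height above the reactant at its lowest located minimum; two barriers that lie 1.0 kcal/mol or less apart count as too close to call; both levels use one set of geometries, optimised at B3LYP-D3(BJ)/def2-SVP; all barriers here are electronic energies in the gas phase.

At M06-2X/def2-TZVP, the 4-(methoxycarbonyl)phenyl member has a barrier of 51.3 kcal/mol and the (trimethylsilyl)methyl member one of 55.2 kcal/mol: the two lie 3.9 kcal/mol apart, and the 4-(methoxycarbonyl)phenyl member has the lower barrier.

At ωB97M-V/def2-TZVP the barrier is 49.8 kcal/mol for the 4-(methoxycarbonyl)phenyl member and 52.8 kcal/mol for the (trimethylsilyl)methyl member, a gap of 3.0 kcal/mol with the 4-(methoxycarbonyl)phenyl member as the lower.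

The barriers move by -1.5 kcal/mol for the 4-(methoxycarbonyl)phenyl member and by -2.4 kcal/mol for the (trimethylsilyl)methyl member between M06-2X/def2-TZVP and ωB97M-V/def2-TZVP; taken as the (trimethylsilyl)methyl member's barrier less the 4-(methoxycarbonyl)phenyl member's, the gap is +3.9 kcal/mol at M06-2X/def2-TZVP and +3.0 kcal/mol at ωB97M-V/def2-TZVP, a move of 0.9 kcal/mol.

Taking the counted pairs of the class together, 154 pairs of 164 reactions, a barrier's move has a median size of 2.5 kcal/mol, a gap's move one of 0.3 kcal/mol, and eight of ten gaps move by no more than 0.8 kcal/mol; among the 100 pairs with a called gap at M06-2X/def2-TZVP the order is the same at ωB97M-V/def2-TZVP for 98, the other way round for none and too close to call for 2; this pair is among those counted.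

Should a further pair of this class come up, the gap at M06-2X/def2-TZVP carries over to ωB97M-V/def2-TZVP as it is, within 0.8 kcal/mol in eight cases of ten; against a gap's 0.3 kcal/mol, a barrier's own median move is 2.5 kcal/mol: twice as much or more; how true either level is lies outside these numbers.

This pair's own move of the gap, 0.9 kcal/mol, lies beyond the 0.8 kcal/mol that covers eight cases of ten; the 4-(methoxycarbonyl)phenyl member has the lower barrier at M06-2X/def2-TZVP and at ωB97M-V/def2-TZVP alike: the order holds.

How often such an estimate holds was counted on some computed cases of the class; for further cases it may hold less often.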